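`C=[C:9]1N[NH:3][CH2:8][O:6]1`

Four atoms carry the whole event, and a sceptic wants them named one by one: N3, C8, O6 and C9. In the reactant `C=[C:9]1N[NH:3][CH2:8][O:6]1` they stand along one side of a five-membered ring, N3 joined to C8, C8 to O6, O6 to C9. The remaining ring member is the nitrogen between C9 and N3, and C9 also holds a methylene group outside the ring. The products are `[O:6]=[CH2:8]` and `C=[C:9]1N[NH:3]1`.

What has to happen can be read off these drawings. N3-C9 forms, and with it a three-membered ring closes. C9-O6 breaks. C8-N3 breaks. C8-O6 rises to a double bond, and C8 leaves with O6 as a molecule of its own. At the transition state the reacting atoms form a ring of four atoms.

The drawings stop there, and several things remain open. Where on the path does the transition state lie? How high is it? Do the two bonds at N3 change in one motion or one after the other? What is still left of the old ring at the end of the stretch?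

Two conventions must be fixed ahead of any number. On bonding, the charges are IAO charges and the bond orders are of Wiberg's kind, in the IAO basis. On energy, energies are given in electronic energy at B3LYP-D3(BJ)/def2-SVP in the gas phase, unless something else is named, and a barrier is counted from the minimum at the reactant end of the path.

Now the top of the path, where all three bonds of the list need to be looked at side by side. The computed path shows that at 43% of the stretch of the path in which the bonds change the electronic energy at B3LYP-D3(BJ)/def2-SVP in the gas phase is 75.7 kcal/mol above the minimum at the reactant end of the path, with N3-C9 at 1.61 Å (bond order 0.66), C9-O6 at 1.98 Å (0.34), C8-N3 at 1.52 Å (0.84). This point is the saddle point itself, as the transition state lies at 43% of the stretch of the path in which the bonds change.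

How high is the climb, then? It comes out as a barrier in electronic energy above the minimum at the reactant end of the path at B3LYP-D3(BJ)/def2-SVP in the gas phase that comes to 75.7 kcal/mol. A sceptic asks next what a second method makes of the same geometry, and it yields a barrier in electronic energy above the minimum at the reactant end of the path at ωB97M-V/def2-TZVP//B3LYP-D3(BJ)/def2-SVP in the gas phase that comes to 76.9 kcal/mol.

The question of sequence concerns N3, the atom that gives up one carbon neighbour and takes on another. Does it hold both carbons for a while? In the calculation, along the path N3-C9 changes before C8-N3. The oxygen side can be asked about in the same way, and there along the path C8-N3 lags behind C9-O6.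

What remains is the far end of the stretch. The thing to inspect there is the link between C8 and N3, the only tie left between the departing fragment and the small ring, along with the energy of the whole arrangement. On the optimised path, at 100% of the stretch of the path in which the bonds change the electronic energy at B3LYP-D3(BJ)/def2-SVP in the gas phase is 41.7 kcal/mol above the minimum at the reactant end of the path, with N3-C9 at 1.39 Å (bond order 1.01), C9-O6 at 2.68 Å (0.00), C8-N3 at 2.14 Å (0.20).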